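What can be read off the drawing, before any energy is asked for? The reaction of the difluoromethyl member is `CC(=O)O[C:9]([CH:7]=[CH2:3])=[CH2:4].FC(F)[CH:2]=[O:6]>>CC(=O)O[C:9]1=[CH:7][CH2:3][C@H:2](C(F)F)[O:6][CH2:4]1`. The diene `[CH2:3]=[CH:7][C:9](=[CH2:4])OC(C)=O` carries an ester group on C9, and it is the same in both members. The aldehyde is what varies: `[O:6]=[CH:2]C(F)F` in the difluoromethyl member, `[O:6]=[CH:2]c1ccccc1Cl` in the 2-chlorophenyl member. The group that varies stands on C2, the carbonyl carbon. That carbon is itself a reacting atom, for C3-C2 forms there. C4-O6 forms at the carbonyl oxygen, the next atom along.

What could one say from these structures alone? The forecaster reasoned that the difluoromethyl group would pull density out of the carbonyl by induction. The forecaster argued that this should leave C2 more electrophilic and the aldehyde a better partner for the diene. The 2-chlorophenyl ring was expected to conjugate with the carbonyl and so to make a less eager dienophile. The forecaster expected the difluoromethyl member to have the lower barrier and put a figure on the gap. Unless the sentence names something else, read every energy as electronic energy at ωB97M-V/def2-TZVP on geometries from B3LYP-D3(BJ)/def2-SVP in the gas phase and every barrier as measured from the separated molecules. The members are compared by their exo transition states, and the endo ones are left out. The blind forecast that the difluoromethyl member would have the lower barrier holds: the barrier in electronic energy above the separated molecules at ωB97M-V/def2-TZVP//B3LYP-D3(BJ)/def2-SVP in the gas phase for the 2-chlorophenyl member, 25.4 kcal/mol, is higher than that for the difluoromethyl member, 20.3 kcal/mol. On the size of the gap, the blind forecast of 4.0 kcal/mol for the gap by which the difluoromethyl member would lie below the other, both barriers taken in electronic energy above the separated molecules at ωB97M-V/def2-TZVP//B3LYP-D3(BJ)/def2-SVP in the gas phase, came out 1.1 kcal/mol too small, which counts as a hit. As one figure for the change on C2, the barrier in electronic energy above the separated molecules at ωB97M-V/def2-TZVP//B3LYP-D3(BJ)/def2-SVP in the gas phase of the difluoromethyl member lies 5.1 kcal/mol below that of the 2-chlorophenyl member.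

A barrier alone leaves open what happens at each transition state, and that has to be looked at next. Bond orders are Wiberg bond orders in the IAO basis, at B3LYP-D3(BJ)/def2-SVP. Start at C2, the atom that bears the group: the two members are about the same in the mean share of their change in bond order that the two forming bonds have made and the share of its change in bond order that C3-C2 has made, all at the transition state. And at the oxygen end, what does C4-O6 show? The share of its change in bond order that C4-O6 has made at the transition state of the difluoromethyl member, 33%, is smaller than that at the transition state of the 2-chlorophenyl member, 42%. How do the two forming bonds stand against each other within the chlorinated member? C3-C2 and C4-O6 are about equally far along at the transition state of the 2-chlorophenyl member. How evenly do the bonds change in each member? The synchronicity at the transition state of the difluoromethyl member, 0.86, is smaller than that at the transition state of the 2-chlorophenyl member, 1.00.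

Where does each step end? The reaction energy in electronic energy between the separate, relaxed molecules of the two sides at ωB97M-V/def2-TZVP//B3LYP-D3(BJ)/def2-SVP in the gas phase for the difluoromethyl member, -34.9 kcal/mol, is lower than that for the 2-chlorophenyl member, -27.6 kcal/mol. And with the energies taken from the geometry calculation itself? The barrier in electronic energy above the separated molecules at B3LYP-D3(BJ)/def2-SVP in the gas phase for the 2-chlorophenyl member, 20.5 kcal/mol, is higher than that for the difluoromethyl member, 14.1 kcal/mol.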